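Start with what is drawn. The reactant `O=[CH:6][O:4]/[N:3]=[N:7]\O` has a formyl group whose carbon, C6, hangs on the oxygen O4. O4 is bonded to N3, and N3 is double-bonded to N7, which bears a hydroxyl group. C6 also carries a carbonyl oxygen and one hydrogen. In the product `O=[CH:6]/[N+:3](=[N:7]/O)[O-:4]` the same formyl carbon sits on N3, which is now drawn with a positive charge, and O4 stays on N3 as an oxide with a negative charge. The bookkeeping is brief: C6-N3 forms and C6-O4 breaks. Nothing leaves the molecule, and the formyl group moves from one atom to its direct neighbour. C6, O4 and N3 are therefore the three reacting atoms, and at the transition state they form a ring of three atoms.

What would one expect from these structures alone? The forecaster reasoned that the carbonyl oxygen should make C6 ready to accept a lone pair. It reasoned that N3 has such a pair and could reach C6 with a small movement. The forecaster concluded that the new bond to nitrogen would develop ahead of the loss of the bond to oxygen. A stable species holding both bonds was not expected, so the forecaster pictured one continuous stage through one transition state. The transition state should sit midway, with the new bond partly made and the old one stretched. The barrier was expected to be demanding, since the forecaster thought the tight three-membered arrangement would set the cost.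

Now to the calculation, walking from the reactant end to the product end. Two conventions come before any number. On energies, what follows is electronic energy at B3LYP-D3(BJ)/def2-SVP in the gas phase wherever nothing else is named, with each barrier counted from the minimum at the reactant end of the path. On the bonds, bond orders are Wiberg bond orders in the IAO basis and charges are IAO charges.

The thing to watch at a point on the way up is how close the formyl carbon stands to each of its two partners. 26% into the stretch of the path in which the bonds change, the electronic energy at B3LYP-D3(BJ)/def2-SVP in the gas phase stands at 20.0 kcal/mol above the minimum at the reactant end of the path; C6-N3 is 2.00 Å long (bond order 0.08), C6-O4 is 1.47 Å long (0.81).

Next comes the top of the path. Where does it lie? For the location, the transition state lies at 56% of the stretch of the path in which the bonds change. Regarding its character, the blind forecast that the transition state would be central does not hold: judged by how far the bond changes have come, the transition state is late.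

The height of that top is the number a chemist asks for next. The optimised path has a barrier in electronic energy above the minimum at the reactant end of the path at B3LYP-D3(BJ)/def2-SVP in the gas phase that comes to 40.2 kcal/mol. A second energy on the same geometries yields a barrier in electronic energy above the minimum at the reactant end of the path at ωB97M-V/def2-TZVP//B3LYP-D3(BJ)/def2-SVP in the gas phase that comes to 40.9 kcal/mol. The blind forecast of 32.0 kcal/mol for the barrier in electronic energy above the minimum at the reactant end of the path at B3LYP-D3(BJ)/def2-SVP in the gas phase was 8.2 kcal/mol too low.

Do the two bonds change one after the other? In the calculation, C6-N3 reaches half of its change at 53% of the stretch of the path in which the bonds change, and C6-O4 reaches half of its change at 48% of that stretch. As to the sequence, the blind forecast that C6-N3 would change before C6-O4 along the path stays open: the calculation does not settle it.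

On the number of stages, the forecast that the path would run in one stage holds: the path has a single stage.

What remains is the product side, where the question is again where the formyl carbon stands relative to N3 and O4. 98% into the stretch of the path in which the bonds change, the electronic energy at B3LYP-D3(BJ)/def2-SVP in the gas phase stands at 18.9 kcal/mol above the minimum at the reactant end of the path; C6-N3 is 1.49 Å long (bond order 0.83), C6-O4 is 2.23 Å long (0.08).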